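Which bonds change in this step, and what barrier does it have in two kinds of calculation? The groups on and next to the reacting atoms can be read off the structures in `[CH:3]#[N+:9][CH2-:2].CC(=O)N(C)[C:4](C)=[CH2:7]>>CC(=O)N(C)[C@:4]1(C)[CH:3]=[N:9][CH2:2][CH2:7]1`. As drawn, from left to right, this step is a 1,3-dipolar cycloaddition of a nitrile ylide to an alkene.

The ylide `[CH:3]#[N+:9][CH2-:2]` is a chain of three heavy atoms. C3 at one end carries a single hydrogen and is triply bonded to the central nitrogen N9, which bears a formal positive charge. C2 at the other end is a methylene carbon with a formal negative charge, singly bonded to N9. Hydrogen is the only substituent on either end of this chain.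

The alkene `CC(=O)N(C)[C:4](C)=[CH2:7]` has two unlike ends. C7 is a terminal methylene carbon with two hydrogens. C4 bears no hydrogen: it carries a methyl group and an amide nitrogen, and that nitrogen in turn carries a methyl group and an acetyl group.

The labels pair the ends of the two molecules. C3-C4 forms, joining the hydrogen-bearing end of the ylide to the substituted carbon of the alkene. C2-C7 forms in the same step, joining the two methylene carbons. C4-C7 drops to a single bond.

What is new in the product `CC(=O)N(C)[C@:4]1(C)[CH:3]=[N:9][CH2:2][CH2:7]1` is a five-membered ring of four carbons and one nitrogen, with one carbon-nitrogen double bond in it, at C3. C4 now bears four non-hydrogen substituents: its methyl group, the amide nitrogen and two ring carbons. The product is neutral, and C4 is drawn as a stereocentre.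

Barriers from the separated molecules, in electronic energy, in the gas phase, on geometries optimised at B3LYP-D3(BJ)/def2-SVP. From B3LYP/def2-SVP to B3LYP-D3(BJ)/def2-SVP this step's barrier goes from 15.1 kcal/mol to 7.8 kcal/mol: by -7.3 kcal/mol. Its class, 104 steps computed alike, has a median of -7.1 kcal/mol for that change, with eight of ten from -8.1 kcal/mol to -6.3 kcal/mol: this step lies inside that span. A next step of this class computed alike: its barrier at B3LYP/def2-SVP plus the class's median, give or take 1.0 kcal/mol, is what to expect at B3LYP-D3(BJ)/def2-SVP: it held in eight of ten or more of these steps. On this step itself 15.1 kcal/mol with the median added gives 8.0 kcal/mol, 0.2 kcal/mol from the 7.8 kcal/mol at B3LYP-D3(BJ)/def2-SVP: within that allowance; with nothing added the two barriers lie 7.3 kcal/mol apart; this step is one of the 104 steps counted.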